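Start with the two dienes as drawn. In `Br[C:9]([CH:7]=[CH2:6])=[CH2:4]` a bromine sits on C9, and in `F[C:9]([CH:7]=[CH2:6])=[CH2:4]` a fluorine sits on that same carbon. Both meet the same aldehyde, `FC[CH:1]=[O:2]`, which has a fluoromethyl group on its carbonyl carbon C1. The bromo case as a whole reads `Br[C:9]([CH:7]=[CH2:6])=[CH2:4].FC[CH:1]=[O:2]>>FC[C@@H:1]1[CH2:6][CH:7]=[C:9](Br)[CH2:4][O:2]1`. Two bonds form: C6-C1 joins one end of the diene to the carbonyl carbon, and C4-O2 joins the other end to the oxygen, giving a six-membered ring with one oxygen in it. C1-O2 drops to a single bond, as do C6-C7 and C9-C4, while C7-C9 rises to a double bond. The halogen stands on an atom that gains no new bond, right next to C4, which gains one.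

From the structures one would expect the halogen to act through its electronic influence on the diene. The forecaster reasoned that the aldehyde would be the electron-poor partner and that the diene would supply the electrons. The forecaster argued that anything draining density from the diene should raise the barrier. The forecaster judged that fluorine would pull strongly through the bonds and that its lone pairs would give limited help. The forecaster thought that bromine would withdraw less and would be the more polarizable halogen. The forecaster concluded that the bromo member would have the lower barrier, and it guessed a size for the gap between the two.

Unless something else is named, barriers are counted from the separated molecules and given in electronic energy, in the gas phase, at ωB97M-V/def2-TZVP//B3LYP-D3(BJ)/def2-SVP. On the direction, the blind forecast that the bromo member would have the lower barrier holds: the barrier in electronic energy above the separated molecules at ωB97M-V/def2-TZVP//B3LYP-D3(BJ)/def2-SVP in the gas phase for the fluoro member, 27.5 kcal/mol, is higher than that for the bromo member, 25.3 kcal/mol. The blind forecast of 1.5 kcal/mol for the gap by which the bromo member would lie below the other, both barriers taken in electronic energy above the separated molecules at ωB97M-V/def2-TZVP//B3LYP-D3(BJ)/def2-SVP in the gas phase, came out 0.7 kcal/mol too small, which counts as a hit. With fluorine on C9 in place of bromine, the barrier in electronic energy above the separated molecules at ωB97M-V/def2-TZVP//B3LYP-D3(BJ)/def2-SVP in the gas phase of the fluoro member lies 2.2 kcal/mol above that of the bromo member.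

Now to the transition states. The calculation has an exo transition state for each member, its reacting atoms in a ring of six. C4 is bonded to C9. The new bond to look at is C4-O2, and then C6-C1 at the other end of the diene. To follow how far each has come, bond orders are Wiberg bond orders in the IAO basis, at B3LYP-D3(BJ)/def2-SVP. The two members are about the same in the mean share of their change in bond order that the two forming bonds have made, the share of its change in bond order that C6-C1 has made, the share of its change in bond order that C4-O2 has made and the synchronicity, all at the transition state. Along the path, the transition state is central in both members.

Next comes the end of the step. The bromo member arrives at `FC[C@@H]1CC=C(Br)CO1` and the fluoro member at `FC[C@@H]1CC=C(F)CO1`. For these two ends, the reaction energy in electronic energy between the separate, relaxed molecules of the two sides at ωB97M-V/def2-TZVP//B3LYP-D3(BJ)/def2-SVP in the gas phase for the fluoro member, -28.4 kcal/mol, is higher than that for the bromo member, -30.8 kcal/mol. The barriers can also be read with the method used for the geometries, and there the barrier in electronic energy above the separated molecules at B3LYP-D3(BJ)/def2-SVP in the gas phase for the bromo member, 19.2 kcal/mol, is lower than that for the fluoro member, 21.3 kcal/mol.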